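Notes on one cycloaddition, four versions. Start with what sits on the reacting atoms. The allyl case as drawn: `C=CC[N+:6](=[CH2:9])[O-:3].C1C[CH:1]=[CH:4]1>>C=CC[N:6]1[CH2:9][C@@H:4]2CC[C@@H:1]2[O:3]1`. The dipole is a nitrone with three reacting atoms in a row: C9 is a bare methylene end, N6 in the middle carries the formal positive charge, and O3 carries the formal negative charge. The partner is the same each time, cyclobutene, `[CH:1]1=[CH:4]CC1`, a ring of four carbons whose double bond joins C1 and C4. Neither C1 nor C4 bears anything beyond ring carbons and hydrogen.

Two bonds form: C9-C4 and O3-C1. In the drawing C9-N6 drops to a single bond, C4-C1 drops to a single bond, and the formal charges are gone in the product. At the transition state the reacting atoms form a ring of five atoms, in all four members. The allyl product is `C=CC[N:6]1[CH2:9][C@@H:4]2CC[C@@H:1]2[O:3]1`. Its ring of five atoms is fused to the ring of four along C4-C1.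

Only the group on N6 varies. It hangs on the middle atom of the dipole, and C9 and O3 stay bare in every member. The four dipoles, in the order I want to keep: allyl, `C=CC[N+:6](=[CH2:9])[O-:3]`; cyclopropyl, `[CH2:9]=[N+:6]([O-:3])C1CC1`; phenyl, `[CH2:9]=[N+:6]([O-:3])c1ccccc1`; (methoxycarbonyl)methyl, `[CH2:9]=[N+:6]([O-:3])CC(=O)OC`. They fall into two pairs as drawn. In the cyclopropyl and phenyl dipoles a ring carbon is bonded straight to N6, in a ring of three carbons and a ring of six carbons. In the allyl and (methoxycarbonyl)methyl dipoles a methylene stands between N6 and the unsaturated part, a carbon-carbon double bond in one and an ester group in the other.

Now the barriers, and what a forecaster expected from these drawings alone. The forecaster reasoned that the phenyl group would conjugate with the carbon-nitrogen double bond of the dipole. It thought this conjugation would steady the reactant and would be partly given up on the way to the transition state, so the phenyl member should carry the highest barrier. The forecaster judged that the other three dipoles would stay unconjugated and more reactive. The cyclopropyl group was thought to feed electron density into the dipole, so that member should be the lowest. The forecaster reasoned that the allyl group would act as a plain alkyl group and would come next. The forecaster expected that the ester would withdraw electron density by induction and make the dipole less nucleophilic, which should put the (methoxycarbonyl)methyl member above allyl and still below phenyl.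

Unless something else is named, an energy here is an electronic energy at ωB97M-V/def2-TZVP on geometries from B3LYP-D3(BJ)/def2-SVP in the gas phase and a barrier is counted from the separated molecules. The blind forecast that the barriers would rise in the order the cyclopropyl member, the allyl member, the (methoxycarbonyl)methyl member and the phenyl member does not hold: in rising order of the barrier in electronic energy above the separated molecules at ωB97M-V/def2-TZVP//B3LYP-D3(BJ)/def2-SVP in the gas phase: the phenyl member, 7.5 kcal/mol; the (methoxycarbonyl)methyl member, 9.2 kcal/mol, and the allyl member, 10.2 kcal/mol, about the same; the cyclopropyl member, 11.5 kcal/mol. The calculation has a range of 4.0 kcal/mol between the lowest and the highest value of the barrier in electronic energy above the separated molecules at ωB97M-V/def2-TZVP//B3LYP-D3(BJ)/def2-SVP in the gas phase in the series. Beside it stands a range of 4.5 kcal/mol between the lowest and the highest value of the barrier in electronic energy above the separated molecules at B3LYP-D3(BJ)/def2-SVP in the gas phase in the series.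

Where do the four stand at the transition state? Take the forming carbon-carbon bond. In rising order of the length of C9-C4 at the transition state: the cyclopropyl member, 2.15 Å; the allyl member, 2.20 Å, and the (methoxycarbonyl)methyl member, 2.21 Å, and the phenyl member, 2.23 Å, about the same.

Then how far the bonds have come. For that I need the convention: the bond orders are of Wiberg's kind, in the IAO basis, at B3LYP-D3(BJ)/def2-SVP. The transition state is early in all four members. Taking the two forming bonds one at a time, C9-C4 has covered 37% of the way to its product bond order at the transition state of the allyl member, and O3-C1 has covered 32% of the way to its product bond order. On average the two forming bonds stand at 35% of their change in bond order. Turning to the other three, on average the two forming bonds stand at 36% of their change in bond order at the transition state of the cyclopropyl member, on average the two forming bonds stand at 31% of their change in bond order at the transition state of the phenyl member, and on average the two forming bonds stand at 34% of their change in bond order at the transition state of the (methoxycarbonyl)methyl member.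

How evenly the two bonds change comes as one number per member. Here the calculation has a synchronicity of 0.93 at the transition state of the allyl member and a synchronicity of 0.89 at the transition state of the cyclopropyl member. The remaining two come with a synchronicity of 0.90 at the transition state of the phenyl member and a synchronicity of 0.91 at the transition state of the (methoxycarbonyl)methyl member.

Last quantity: the reaction energy. In rising order of the reaction energy in electronic energy between the separate, relaxed molecules of the two sides at ωB97M-V/def2-TZVP//B3LYP-D3(BJ)/def2-SVP in the gas phase: the phenyl member, -47.0 kcal/mol, and the (methoxycarbonyl)methyl member, -46.4 kcal/mol, about the same; the allyl member, -44.4 kcal/mol, and the cyclopropyl member, -43.7 kcal/mol, about the same. Does the reaction energy go along with the barrier here? Among the four members, in every pair that differs in both, the lower barrier in electronic energy above the separated molecules at ωB97M-V/def2-TZVP//B3LYP-D3(BJ)/def2-SVP in the gas phase goes with the lower reaction energy between the separate, relaxed molecules of the two sides; in two further pairs the barrier differs though the reaction energy does not.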